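Look at what sits on the reacting atoms in this step: `O=[C:9]1[C@@H:4]2[CH:2]=[C:10](C(F)(F)F)[C@H:8]([O:1]1)[C:6](Br)=[CH:7]2>>O=[C:9]=[O:1].FC(F)(F)[c:10]1[cH:2][cH:4][cH:7][c:6](Br)[cH:8]1`. The carbonyl carbon C9 is bonded to the bridgehead C4, and the ring oxygen O1 is bonded to the other bridgehead, C8. Beside C8 you find two substituted carbons: C10 carries the trifluoromethyl group and C6 carries the bromine. C4 carries only a hydrogen, and its neighbours are C2 and C7. Which bonds must go? Two bonds break, C4-C9 and C8-O1, and C9 leaves with both its oxygens as carbon dioxide. The remaining ring of six carbons is a benzene ring, with C8 standing between the two substituents.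

The step drawn here, read from left to right, is a retro-Diels-Alder loss of carbon dioxide from the bicyclic adduct of a 2-pyrone and an alkyne.

What might you say from the drawing alone? The forecaster expected the products to lie below the reactant. It reasoned that the carbonyl group would become very stable carbon dioxide. It also reasoned that the ring would gain aromatic stabilization. The forecaster pictured both bonds breaking in one roughly synchronous motion. The forecaster thought the emerging benzene ring should ease the barrier. The bromine and the trifluoromethyl group should change that barrier only slightly.

How high is the climb, then? For all the numbers that come now, what follows is electronic energy at ωB97M-V/def2-TZVP on geometries from B3LYP-D3(BJ)/def2-SVP in the gas phase wherever nothing else is named, with each barrier counted from the reactant at its lowest located minimum. For the passage over the saddle point, the calculation finds a barrier in electronic energy above the reactant at its lowest located minimum at ωB97M-V/def2-TZVP//B3LYP-D3(BJ)/def2-SVP in the gas phase that comes to 20.8 kcal/mol.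

The blind forecast of 30.0 kcal/mol for the barrier in electronic energy above the reactant at its lowest located minimum at ωB97M-V/def2-TZVP//B3LYP-D3(BJ)/def2-SVP in the gas phase came out 9.2 kcal/mol too high.

Is that the only number you can call the barrier? Let us walk through the kinds of energy. Zero-point energy is the vibrational energy that a molecule keeps even at absolute zero. With that term included you arrive at a barrier in electronic energy with zero-point energy above the reactant at its lowest located minimum at ωB97M-V/def2-TZVP//B3LYP-D3(BJ)/def2-SVP in the gas phase that comes to 18.9 kcal/mol. The next stop on the way is a barrier in enthalpy above the reactant at its lowest located minimum at ωB97M-V/def2-TZVP//B3LYP-D3(BJ)/def2-SVP in the gas phase that comes to 19.1 kcal/mol. Free energy comes next, and there you meet a barrier in free energy (harmonic, 1 atm) above the reactant at its lowest located minimum at ωB97M-V/def2-TZVP//B3LYP-D3(BJ)/def2-SVP in the gas phase that comes to 18.6 kcal/mol. Treat the low modes after Grimme and you have a barrier in free energy (low modes after Grimme, 1 atm) above the reactant at its lowest located minimum at ωB97M-V/def2-TZVP//B3LYP-D3(BJ)/def2-SVP in the gas phase that comes to 18.7 kcal/mol. What about the standard state? The other choice gives a barrier in free energy (harmonic, 1 M) above the reactant at its lowest located minimum at ωB97M-V/def2-TZVP//B3LYP-D3(BJ)/def2-SVP in the gas phase that comes to 18.6 kcal/mol. Its partner with the Grimme treatment is a barrier in free energy (low modes after Grimme, 1 M) above the reactant at its lowest located minimum at ωB97M-V/def2-TZVP//B3LYP-D3(BJ)/def2-SVP in the gas phase that comes to 18.7 kcal/mol.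

Where does the step lead? The path has a reaction energy of -54.0 kcal/mol in electronic energy between the minima at the two ends of the path at B3LYP-D3(BJ)/def2-SVP in the gas phase. Its other figure is a reaction energy of -48.8 kcal/mol in electronic energy between the minima at the two ends of the path at ωB97M-V/def2-TZVP//B3LYP-D3(BJ)/def2-SVP in the gas phase. The calculation also gives a reaction energy of -45.6 kcal/mol in electronic energy between the separate, relaxed molecules of the two sides at ωB97M-V/def2-TZVP//B3LYP-D3(BJ)/def2-SVP in the gas phase. The blind forecast of -40.0 kcal/mol for the reaction energy in electronic energy between the separate, relaxed molecules of the two sides at ωB97M-V/def2-TZVP//B3LYP-D3(BJ)/def2-SVP in the gas phase came out 5.6 kcal/mol too high.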